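Which bonds have to be made and broken in `CC[C:6](C)=[N+:3]=[N-:5].C[C:4]#[CH:9]>>CC[C@@:6]1(C)[N:3]=[N:5][CH:9]=[C:4]1C`? Two bonds have to form, C6-C4 and N5-C9. None breaks outright: C6-N3 drops to a single bond, and C4-C9 drops to a double bond.

Now look at what you start with. What is `CC[C:6](C)=[N+:3]=[N-:5]`? It is a diazo compound: C6 carries a methyl group and an ethyl group and is doubly bonded to N3, N3 bears the formal plus charge, and N5, at the end of the chain, bears the formal minus charge. And `[CH:9]#[C:4]C`? That is propyne, with its triple bond between C4 and C9; C4 carries a methyl group and C9 carries a hydrogen.

Which ends meet? Read the labels. The two ends of the chain, C6 and N5, take up the two alkyne carbons: C6 bonds to C4, the carbon with the methyl group, and N5 bonds to C9, the carbon with the hydrogen. N3 receives no new bond and stays between C6 and N5.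

What do you get? Nothing leaves: every atom of both partners is in `CC[C@@:6]1(C)[N:3]=[N:5][CH:9]=[C:4]1C`, and both nitrogens stay in its five-membered ring. Trace that ring once around: from C6 to N3, from N3 to N5, from N5 to C9, from C9 to C4, and from C4 back to C6. The line between N3 and N5 is drawn double on both sides of the arrow. Both formal charges are gone from the drawn product. C6 now has four different groups on it: the methyl group, the ethyl group, N3 and C4. C9 keeps its hydrogen, and C4 keeps its methyl group.

C6-C4 and N5-C9 form in the same step. At the transition state of this step, the reacting atoms form a ring of five atoms: C6, N3, N5, C9 and C4. How high is the barrier to this step?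

Each number in a solvent rests on single points at the gas-phase geometries, in electronic energy at B3LYP-D3(BJ)/def2-SVP, and is set against the gas phase; the barrier is counted from the complex of the two partners; up to 0.5 kcal/mol counts as about the same. The calculation finds a barrier of 15.9 kcal/mol in the gas phase for this step. With the conductor-like model, acetonitrile raises the barrier by 0.7 kcal/mol; toluene raises it by 0.4 kcal/mol: the second counts as about the same as in the gas phase. With SMD, acetonitrile raises the barrier by 0.6 kcal/mol; toluene raises it by 0.4 kcal/mol: the second counts as about the same as in the gas phase. The conductor-like model and SMD lie within 0.5 kcal/mol of each other in the barrier, for each solvent. The charges are IAO charges. The labelled atoms are, as drawn, C6, N3 and N5 of the diazo compound and C4 and C9 of propyne; at them C6-C4 and N5-C9 form, C6-N3 drops to a single bond and C4-C9 drops to a double bond. Signs aside, the labelled atoms bear 0.16 e less charge at the transition state than at the reactant end of the path. Of every 100 steps computed alike whose labelled atoms bear over 0.10 e less charge, signs aside, at the transition state, acetonitrile in the conductor-like model lowers the barrier in 31, leaves it about the same in 36 and raises it in 33: this step is one of the 33 with the higher barrier; in SMD acetonitrile raises this step's barrier.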